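`C/[CH:9]=[C:14](/C)[CH2:8][CH2:10][NH2:2]>>C[CH2:9][C:14](C)=[CH2:8].[NH:2]=[CH2:10]` is the first reaction of this discussion, and `C=[C:4]([C:12](C)=O)[CH:13](N)[NH2:11]>>C=[C:4]=[CH:13]N.C[C:12](=O)[NH2:11]` is the second. Each is one computed step. Neither reactant contains a ring as drawn, both carry nitrogen, and every atom on both sides of both arrows is drawn without a formal charge.

The first reaction takes in `C/[CH:9]=[C:14](/C)[CH2:8][CH2:10][NH2:2]`, a primary amine whose carbon chain carries a trisubstituted double bond. The nitrogen N2 is bonded to the methylene carbon C10, C10 to the methylene carbon C8, and C8 to C14, which bears a methyl group and is doubly bonded to C9; C9 bears one hydrogen and a second methyl group. N2 holds two hydrogens, and one of them, H2, is the atom to watch. Reading across the arrow, one bond forms and two break. C9-H2 forms: the alkene carbon C9 takes up the hydrogen that N2 gives away. N2-H2 breaks, and C8-C10 breaks too, which severs the chain between its two methylene carbons. Three bonds also change their order in the drawing: C10-N2 rises to a double bond, C8-C14 rises to a double bond, and C14-C9 drops to a single bond. The carbon-carbon double bond has changed sides at C14, from the side of C9 to the side of C8. All of these changes belong to the same step, and at the transition state H2, N2, C10, C8, C14 and C9 form a ring of six atoms. Two molecules come out. `[CH2:8]=[C:14](C)[CH2:9]C` is an alkene of five carbons in which C8 is now a terminal methylene group and C9, with the former H2 on it, has become the methylene carbon of an ethyl group. `[CH2:10]=[NH:2]` is an imine in which C10 and N2 are doubly bonded and one hydrogen remains on N2. New at the end are a terminal alkene and a carbon-nitrogen double bond; the amine group and the link between the two methylene carbons are gone.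

The level is ωB97M-V/def2-TZVP on geometries from B3LYP-D3(BJ)/def2-SVP in the gas phase throughout; each barrier is counted from the minimum at the reactant end of the path. Zero-point and thermal terms come from a frequency calculation at B3LYP-D3(BJ)/def2-SVP, at 298.15 K. For the first reaction, in kcal/mol: 54.3 in electronic energy, 49.4 with zero-point energy, 49.4 as an enthalpy, 49.4 as a free energy (harmonic, 1 atm), 49.4 as a free energy (low modes after Grimme, 1 M).

The second reaction takes in `C=[C:4]([C:12](C)=O)[CH:13](N)[NH2:11]`. Its centre is C4, which carries a terminal methylene group through a double bond and has two other neighbours: C12, the carbonyl carbon of an acetyl group, and C13. C13 bears one hydrogen and two amino groups, and the labelled nitrogen N11 belongs to one of them. The ketone carbon and the carbon with two nitrogens thus sit on either side of C4. Across the arrow, one bond forms and two break here too. C12-N11 forms, which joins the amino nitrogen to the carbonyl carbon. C12-C4 breaks, and C13-N11 breaks. One bond changes its order: C13-C4 rises to a double bond. At the transition state C12, C4, C13 and N11 form a ring of four atoms. Read as a whole, N11 moves from C13 to C12, and C4 parts from C12 while it stays bound to C13. `C=[C:4]=[CH:13]N` is an allene bearing an amino group: C4 now stands between two double bonds, one to its methylene carbon and one to C13, and the unlabelled amino group stays on C13. `C[C:12]([NH2:11])=O` is acetamide, with the carbonyl group and methyl group of the acetyl unit still in place and N11 now on C12. New at the end are the two adjacent double bonds and an amide; the ketone and the carbon with two nitrogens are gone.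

Beside the first reaction, the tally of bonds that form and break is the same: one and two. The differences lie elsewhere in the drawings. The ring of reacting atoms has six members in the first reaction and four in the second. Three bond orders shift in the first and one in the second. A hydrogen travels between heavy atoms in the first, from nitrogen to carbon, while in the second every hydrogen stays on the atom that held it. What travels in the second is a nitrogen, from one carbon to another. The first reactant holds no oxygen; the second holds a ketone oxygen that ends in the amide. The first gives a terminal alkene and an imine, the second an allene and an amide.

The second reaction's barrier in kcal/mol: electronic energy 54.8; with zero-point energy 52.8; enthalpy 52.4; free energy (harmonic, 1 atm) 53.7; free energy (low modes after Grimme, 1 M) 53.3.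

A move of the standard state from 1 atm to 1 M changes neither free-energy barrier: one species goes in and one saddle point comes out in each reaction. The low modes' treatment after Grimme moves the first reaction's barrier by about 0.0 and the second's by about -0.3 kcal/mol in the last step, apart from the standard state.

Back at the drawings, one reactant is an amine that hands a hydrogen across to its own double bond, and the other is a carbon with two nitrogens that hands one nitrogen across to a carbonyl carbon. Read across the two drawings, one or more of the bonds that form or break in the first reaction end at a hydrogen atom, in the second reaction none does; both start from one molecule and end as more than one; the two are paired because their electronic barriers lie within 5.0 kcal/mol, their heavy atoms within three, they share no molecule and are not of one class. In electronic energy the two barriers lie within 1.0 kcal/mol of each other; in free energy (low modes after Grimme, 1 M) the second reaction's is the higher by 3.9 kcal/mol. Zero-point energy gives -2.9, the step to enthalpy +0.4, the step to free energy -1.3 and the last step +0.4 kcal/mol to the first reaction's barrier less the second's: in sum -3.4 kcal/mol, from -0.5 kcal/mol in electronic energy to -3.9 kcal/mol in free energy (low modes after Grimme, 1 M); a plus raises the first reaction's barrier against the second's. The largest of the four parts is that of zero-point energy; that step leads in 81 of every 100 pairs of this kind (a hydrogen at the changing bonds in one reaction alone; both from one molecule to more than one) drawn as this one is, computed alike, in which one step leads at all. Adding zero-point energy moves the first reaction's barrier by -4.9 and the second reaction's by -2.0 kcal/mol: the first reaction's step is the lower by 2.9 kcal/mol.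

The bond N2-H2, which breaks, sits in the amine group at the open end of the carbon chain in `C/[CH:9]=[C:14](/C)[CH2:8][CH2:10][NH2:2]`, on the nitrogen that leaves with C10. In the calculation, above 2,500 cm-1 the first reaction has thirteen modes in the reactant and twelve at the saddle point, the second ten and ten; in both the first count equals the number of bonds to hydrogen atoms; N2-H2, the one bond to hydrogen that breaks in the first reaction, stands beside one such mode that is missing at its saddle point; the second reaction has no bond to hydrogen that breaks and keeps every such mode. Split into the bonds to hydrogen and everything else, the modes above 2,500 cm-1 move the first reaction's barrier by -4.4 and the second's by +0.2 kcal/mol: the first reaction's part is the lower by 4.6 kcal/mol; all other modes together move the first's by -0.5 and the second's by -2.2 kcal/mol. With the travelling hydrogen of the amine on one side and the travelling nitrogen of the second reaction on the other, in this pair, as in 82 of 100 of its kind, the lower zero-point step is that of the reaction with a hydrogen among the atoms whose bonds form or break; here every pair of the kind is counted, whichever step leads, and only the two zero-point steps are compared. The modes above 2,500 cm-1 are the stretches of the bonds to hydrogen; in the first reaction the hydrogen whose bond breaks has no such stretch at the saddle point, and that stretch's zero-point energy comes off the barrier; of the 4.6 kcal/mol that the modes above 2,500 cm-1 put between the two zero-point steps, all other modes together take back 1.7 kcal/mol.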